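Take nothing on trust; start at the reactant end of the path, with what the drawing alone can tell. The reaction as drawn is `COC(=O)[C:3]#[N+:2][N-:6]C.CC(C)[C:9]#[C:7]C>>COC(=O)[c:3]1[n:2][n:6](C)[c:9](C(C)C)[c:7]1C`. As drawn, from left to right, this step is a 1,3-dipolar cycloaddition of a nitrile imine to an alkyne.

Read the left-hand molecule, `C[N-:6][N+:2]#[C:3]C(=O)OC`, atom by atom. C3 carries the ester group and is drawn with a triple bond to N2, which bears the positive formal charge. N2 is joined to N6, which bears the negative formal charge and a methyl group. In the other molecule, `C[C:7]#[C:9]C(C)C`, a triple bond joins C7 and C9; C7 carries a methyl group and C9 an isopropyl group.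

Now check the right-hand side, `COC(=O)[c:3]1[n:2][n:6](C)[c:9](C(C)C)[c:7]1C`. Its ring holds five atoms: C3, N2, N6, C9 and C7. The ester group stands on C3, methyl groups stand on N6 and C7, and the isopropyl group stands on C9. Two bonds form, C3-C7 and N6-C9. Trust that count only after checking it against the labels: C3 gains C7 as a neighbour, and N6 gains C9. The ring as drawn carries no triple bond, so neither C3-N2 nor C7-C9 stays as it stands on the left. The formal charges on N2 and N6 are gone from the drawing as well.

The drawing can take a sceptic no further. As for the numbers, what follows is electronic energy at B3LYP-D3(BJ)/def2-SVP in the gas phase, with each barrier counted from the complex of the two partners, wherever nothing else is named. Likewise, the charges are IAO charges and the bond orders are of Wiberg's kind, in the IAO basis.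

Take the atoms of the two new bonds, C3 with C7 and N6 with C9. How far apart are they at the opening of the stretch in which the bonds change? Once 2% of the stretch of the path in which the bonds change lies behind, the electronic energy at B3LYP-D3(BJ)/def2-SVP in the gas phase has come to 9.2 kcal/mol above the complex of the two partners; C3-C7 measures 2.59 Å (bond order 0.08), N6-C9 measures 2.65 Å (0.06).

Where, then, does the transition state lie? The transition state comes at 19% of the stretch of the path in which the bonds change. And how high does it stand? The climb comes out as an 11.7 kcal/mol barrier at B3LYP-D3(BJ)/def2-SVP in the gas phase, in electronic energy, above the complex of the two partners. Next to that stands a 13.7 kcal/mol barrier at ωB97M-V/def2-TZVP//B3LYP-D3(BJ)/def2-SVP in the gas phase, in electronic energy, above the complex of the two partners.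

How far have C3-C7 and N6-C9 come at that saddle point? Early or late is judged here by the bond orders: on average the two forming bonds have come 15% of their way at the transition state (early under 40%, late over 60%), which makes it early; the place on the way, in per cent of the stretch, is a second measure. The path has a single stage.

Return to the same two bonds, C3-C7 and N6-C9. What do they measure at the close of the stretch? Once 100% of the stretch of the path in which the bonds change lies behind, the electronic energy at B3LYP-D3(BJ)/def2-SVP in the gas phase has come to 78.7 kcal/mol below the complex of the two partners; C3-C7 measures 1.46 Å (bond order 1.23), N6-C9 measures 1.46 Å (1.15). The path goes on beyond the point at 100% of that stretch: the energy there is still 25.0 kcal/mol above the minimum at the product end of the path. The step has a -103.7 kcal/mol reaction energy at B3LYP-D3(BJ)/def2-SVP in the gas phase, in electronic energy, between the minima at the two ends of the path.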